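Start with the two substrates as drawn: `C[SiH:2](C)[CH2:5][C:4](c1cc(F)cc(F)c1)=[O:7]` and `CC(C)O[C:4](=[O:7])[CH2:5][SiH:2](C)C`. Both carry a dimethylsilyl group on the methylene carbon C5, and C5 is joined to the carbonyl carbon C4, which bears the oxygen O7. The one change is the group on C4: a 3,5-difluorophenyl ring in one member, an isopropoxy group in the other. That group sits directly on a reacting atom and stands next to both C5 and O7.

The 3,5-difluorophenyl member runs `C[SiH:2](C)[CH2:5][C:4](c1cc(F)cc(F)c1)=[O:7]>>C[SiH:2](C)[O:7][C:4](c1cc(F)cc(F)c1)=[CH2:5]`, and the isopropoxy member runs `CC(C)O[C:4](=[O:7])[CH2:5][SiH:2](C)C>>CC(C)O[C:4]([O:7][SiH:2](C)C)=[CH2:5]`. Silicon crosses from carbon to oxygen: Si2-O7 forms and Si2-C5 breaks. C5-C4 rises to a double bond and C4-O7 drops to a single bond. For anyone planning around these two substrates, the practical question is what the swap on C4 does to this silyl shift.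

The forecaster reasoned that C5 would take on negative charge as its bond to silicon loosened. It reasoned, mistakenly, that the aryl ring and its two fluorines would spread that charge, which resonance can carry onto O7 but not into a ring on C4. It judged the aryl product to be an ordinary silyl enol ether. From its mistaken premise about the ring, it reasoned that the isopropoxy group would offer C5 no comparable outlet. It argued that the ester would be especially stable at the start and would give up that comfort on the way to its product. The forecaster expected the 3,5-difluorophenyl member to have the lower barrier, and it guessed how wide the gap would be.

Energies are given in electronic energy at ωB97M-V/def2-TZVP//B3LYP-D3(BJ)/def2-SVP in the gas phase, unless something else is named, and a barrier is counted from the reactant at its lowest located minimum. The blind forecast that the 3,5-difluorophenyl member would have the lower barrier holds: the barrier in electronic energy above the reactant at its lowest located minimum at ωB97M-V/def2-TZVP//B3LYP-D3(BJ)/def2-SVP in the gas phase for the isopropoxy member, 34.1 kcal/mol, is higher than that for the 3,5-difluorophenyl member, 29.9 kcal/mol. As to the size of the gap, the blind forecast of 4.0 kcal/mol for the gap by which the 3,5-difluorophenyl member would lie below the other, both barriers taken in electronic energy above the reactant at its lowest located minimum at ωB97M-V/def2-TZVP//B3LYP-D3(BJ)/def2-SVP in the gas phase, came out 0.2 kcal/mol too small, which counts as a hit. Across the swap on C4, the barrier in electronic energy above the reactant at its lowest located minimum at ωB97M-V/def2-TZVP//B3LYP-D3(BJ)/def2-SVP in the gas phase of the isopropoxy member lies 4.2 kcal/mol above that of the 3,5-difluorophenyl member. Beside these stands a second pair: the barrier in electronic energy above the reactant at its lowest located minimum at B3LYP-D3(BJ)/def2-SVP in the gas phase for the isopropoxy member, 37.8 kcal/mol, is higher than that for the 3,5-difluorophenyl member, 33.1 kcal/mol.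

Now the transition states themselves. Bond orders are Wiberg bond orders in the IAO basis and charges are IAO charges, at B3LYP-D3(BJ)/def2-SVP. The bonds to ask about are Si2-O7 and Si2-C5, the two at silicon. The two members are about the same in the Si2-O7 distance, the Si2-C5 distance and the charge on Si2, all at the transition state. Si2-C5 and Si2-O7 are about equally far along at the transition state of the 3,5-difluorophenyl member. Along the path, the transition state is central in both members.

The differences lie on the atoms beside C4. At O7, the charge on O7 at the transition state of the 3,5-difluorophenyl member, -0.50 e, is more positive than that at the transition state of the isopropoxy member, -0.53 e.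

Where does each member end up? The reaction energy in electronic energy between the separate, relaxed molecules of the two sides at ωB97M-V/def2-TZVP//B3LYP-D3(BJ)/def2-SVP in the gas phase for the isopropoxy member, 4.3 kcal/mol, is higher than that for the 3,5-difluorophenyl member, -9.2 kcal/mol.

That leaves C5, the carbon that silicon moves away from. At this atom, the charge on C5 at the transition state of the isopropoxy member, -0.57 e, is more negative than that at the transition state of the 3,5-difluorophenyl member, -0.53 e.

Does the charge on C5 go along with the barrier here?

In this pair the lower barrier in electronic energy above the reactant at its lowest located minimum at ωB97M-V/def2-TZVP//B3LYP-D3(BJ)/def2-SVP in the gas phase goes with the less negative charge on C5 at the transition state.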